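Let's start with what sits on the reacting atoms, and here is the reaction as drawn: `C[S:8]CC1CCCC1.C[CH2:4][Cl:1]>>C[S@+:8](CC1CCCC1)[CH2:4]C.[Cl-:1]`. You see S8 carrying a methyl group and a cyclopentylmethyl group. The ring in that sulfide has five carbon atoms. C4 is a methylene carbon with a methyl group on one side and Cl1 on the other. The step drawn here, read from left to right, is a bimolecular alkylation of a sulfide by an alkyl halide to a sulfonium salt. Now read off the change: S8-C4 forms and C4-Cl1 breaks. On the left both partners are neutral as drawn; on the right S8 carries a positive charge and Cl1 stands alone as chloride.

So what would you expect from these structures alone? The forecaster reasoned that a soft sulfur meeting a primary carbon should pass through a single transition state, and that the path would run in one stage. The forecaster thought that C4-Cl1 would change earlier than S8-C4 because that bond would be long and weak and the large sulfur would come in from a distance. It reasoned that a neutral pair would have to become an ion pair, and that this would cost energy on the way up. The forecaster judged that chloride would be a moderate leaving group. The forecaster expected a central transition state because it pictured the ion pair at the product side lying uphill of the start.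

Time to follow the path, and you need the ground rules before any energy: the level is B3LYP-D3(BJ)/ma-def2-SVP (with p functions on hydrogen) in a conductor-like polarizable continuum model of acetonitrile and the energies are given in electronic energy, unless something else is named; a barrier is counted from the complex of the two partners; the geometries were optimised in that medium too. By bond order is meant the Wiberg bond order in the IAO basis. Keep your eye on S8-C4 and C4-Cl1: at 3% of the stretch of the path in which the bonds change the electronic energy at B3LYP-D3(BJ)/ma-def2-SVP (with p functions on hydrogen) in a conductor-like polarizable continuum model of acetonitrile is 6.1 kcal/mol above the complex of the two partners, with S8-C4 at 2.95 Å (bond order 0.04), C4-Cl1 at 1.95 Å (0.86).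

Where does the transition state lie? The transition state comes at 46% of the stretch of the path in which the bonds change. As for its position, the blind forecast that the transition state would be central holds: judged by how far the bond changes have come at the transition state, 47% on average (under 40% early, over 60% late), the transition state is central; the per cent of the stretch says where it lies on the way, which is another measure.

How high is the barrier? The calculation gives a barrier in electronic energy above the complex of the two partners at ωB97M-V/def2-TZVP//B3LYP-D3(BJ)/ma-def2-SVP (with p functions on hydrogen) in a conductor-like polarizable continuum model of acetonitrile that comes to 24.0 kcal/mol. Beside it stands a barrier in electronic energy above the complex of the two partners at B3LYP-D3(BJ)/ma-def2-SVP (with p functions on hydrogen) in a conductor-like polarizable continuum model of acetonitrile that comes to 16.2 kcal/mol. The blind forecast of 24.0 kcal/mol for the barrier in electronic energy above the complex of the two partners at B3LYP-D3(BJ)/ma-def2-SVP (with p functions on hydrogen) in a conductor-like polarizable continuum model of acetonitrile lies 7.8 kcal/mol over the calculated value.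

And the sequence of the two bond changes? The blind forecast that C4-Cl1 would change before S8-C4 along the path has the numbers leaning for it: the bond orders put C4-Cl1 ahead, though the lead is not wide enough on every measure for a firm call. The forecast that the path would run in one stage holds: along the path the bonds change in one stage.

Now look once more at S8, C4 and Cl1: at 50% of the stretch of the path in which the bonds change the electronic energy at B3LYP-D3(BJ)/ma-def2-SVP (with p functions on hydrogen) in a conductor-like polarizable continuum model of acetonitrile is 16.1 kcal/mol above the complex of the two partners, with S8-C4 at 2.49 Å (bond order 0.42), C4-Cl1 at 2.45 Å (0.37). At 50% of that stretch the path is not yet at its end: the energy there lies 27.1 kcal/mol above the minimum at the product end of the path. The calculation assigns the step a -11.0 kcal/mol reaction energy in electronic energy between the minima at the two ends of the path at B3LYP-D3(BJ)/ma-def2-SVP (with p functions on hydrogen) in a conductor-like polarizable continuum model of acetonitrile. So the forecaster's guess that the ion pair would lie uphill of the start does not hold at this level.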